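`CCC[NH2+:7][BH3-:6].C1CC1[CH:4]=[O:3]`

B6 in `[BH3-:6][NH2+:7]CCC` carries three hydrogens, and its neighbour N7 carries two hydrogens and a propyl group. In `[O:3]=[CH:4]C1CC1` the carbonyl carbon C4 carries one hydrogen and a cyclopropyl ring, and O3 is doubly bonded to it. The whole step is drawn as `CCC[NH2+:7][BH3-:6].C1CC1[CH:4]=[O:3]>>CCC[NH:7][BH2:6].C1CC1[CH2:4][OH:3]`.

As drawn, from left to right, this step is a transfer of two hydrogens from an amine borane to a carbonyl group.

Which bonds change? H7-N7 and B6-H6 break, while H7-O3 and H6-C4 form. C4-O3 drops to a single bond.

How high should the climb be, and where should it end? The forecaster pictured both hydrogens moving in one cyclic arrangement. It reasoned that the aldehyde carbon would be well exposed to the incoming hydride. The cost should come from bringing both partners into a tight geometry and stretching the two bonds to hydrogen. The forecaster reasoned that the charges would never separate, and it expected a barrier below that of a hydride transfer in separate stages. The forecaster reasoned that reductions of carbonyls by boron hydrides would release much energy, and it expected the new boron-nitrogen pi bond to add further driving force. The step should therefore end clearly downhill.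

So how high is the saddle point? What follows is electronic energy at ωB97M-V/def2-TZVP on geometries from B3LYP-D3(BJ)/def2-SVP in the gas phase, with each barrier counted from the separated molecules, wherever nothing else is named. The calculation finds a 6.7 kcal/mol barrier in electronic energy above the separated molecules at ωB97M-V/def2-TZVP//B3LYP-D3(BJ)/def2-SVP in the gas phase. Concerning that height, the blind forecast of 22.0 kcal/mol for the barrier in electronic energy above the separated molecules at ωB97M-V/def2-TZVP//B3LYP-D3(BJ)/def2-SVP in the gas phase lies 15.3 kcal/mol over the calculated value.

Does the kind of energy alter the answer? With zero-point energy the step shows a 6.2 kcal/mol barrier in electronic energy with zero-point energy above the separated molecules at ωB97M-V/def2-TZVP//B3LYP-D3(BJ)/def2-SVP in the gas phase. Enthalpy brings a 5.3 kcal/mol barrier in enthalpy above the separated molecules at ωB97M-V/def2-TZVP//B3LYP-D3(BJ)/def2-SVP in the gas phase. The free energy of activation is the difference in free energy between the saddle point and the starting species, the quantity that enters the rate of the step. The harmonic treatment yields an 18.8 kcal/mol barrier in free energy (harmonic, 1 atm) above the separated molecules at ωB97M-V/def2-TZVP//B3LYP-D3(BJ)/def2-SVP in the gas phase. The treatment of the low modes then gives a 19.7 kcal/mol barrier in free energy (low modes after Grimme, 1 atm) above the separated molecules at ωB97M-V/def2-TZVP//B3LYP-D3(BJ)/def2-SVP in the gas phase. The change of standard state leaves two values: a 17.0 kcal/mol barrier in free energy (harmonic, 1 M) above the separated molecules at ωB97M-V/def2-TZVP//B3LYP-D3(BJ)/def2-SVP in the gas phase and a 17.8 kcal/mol barrier in free energy (low modes after Grimme, 1 M) above the separated molecules at ωB97M-V/def2-TZVP//B3LYP-D3(BJ)/def2-SVP in the gas phase.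

From where is the climb counted? All of these values start from the separated molecules. The two partners also form a complex, a minimum of its own. From there the calculation gives a 16.8 kcal/mol barrier in electronic energy above the complex of the two partners at ωB97M-V/def2-TZVP//B3LYP-D3(BJ)/def2-SVP in the gas phase. In free energy the same start yields a 17.8 kcal/mol barrier in free energy (harmonic, 1 M) above the complex of the two partners at ωB97M-V/def2-TZVP//B3LYP-D3(BJ)/def2-SVP in the gas phase.

Where does the step lead? The path ends with a reaction energy of -12.4 kcal/mol in electronic energy between the minima at the two ends of the path at ωB97M-V/def2-TZVP//B3LYP-D3(BJ)/def2-SVP in the gas phase. The geometry method records a reaction energy of -10.9 kcal/mol in electronic energy between the minima at the two ends of the path at B3LYP-D3(BJ)/def2-SVP in the gas phase. The separated molecules show a reaction energy of -18.9 kcal/mol in electronic energy between the separate, relaxed molecules of the two sides at ωB97M-V/def2-TZVP//B3LYP-D3(BJ)/def2-SVP in the gas phase. The blind forecast of -20.0 kcal/mol for the reaction energy in electronic energy between the separate, relaxed molecules of the two sides at ωB97M-V/def2-TZVP//B3LYP-D3(BJ)/def2-SVP in the gas phase lies 1.1 kcal/mol under the calculated value and counts as a hit.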